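`N#Cc1cccc([C:4]#[C:5][CH2:9][B:1]2OCCO2)c1.[CH2:8]=[O:3]`

Which bonds have to be made and broken here: C4-C8, B1-O3, C9-B1? You can read all three off the reaction as drawn: `N#Cc1cccc([C:4]#[C:5][CH2:9][B:1]2OCCO2)c1.[CH2:8]=[O:3]>>N#Cc1cccc([C:4](=[C:5]=[CH2:9])[CH2:8][O:3][B:1]2OCCO2)c1`. As drawn, from left to right, this step is a propargylboration of an aldehyde, in which the far end of the triple bond takes the carbonyl carbon over a ring of six. Start on the left, with the boron compound. You have a benzene ring with two groups meta to each other, a cyano group and an alkyne. The alkyne carbon C4 is bonded to that benzene ring, and its triple-bond partner C5 is bonded to the methylene carbon C9. What else is on C9? Two hydrogens and the boron atom B1. B1 belongs to a five-membered ring, made of two oxygens, two methylene carbons and the boron itself. The other molecule on the left is formaldehyde: C8 carries two hydrogens and is doubly bonded to O3. Now look at the right side, where you find one molecule. What is new there? C4-C8 forms, which gives C4 the formaldehyde carbon as a neighbour. B1-O3 forms and C9-B1 is lost: boron passes from C9 to the oxygen. O3-C8 drops to a single bond. C4-C5 drops to a double bond, and C5-C9 rises to a double bond. You now have an allene running through C4, C5 and C9, and its far end, C9, is a terminal methylene. C4 bears the benzene ring and C8. What surrounds B1 on this side? Three oxygens, and one of them is O3.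

The energies are electronic, in the gas phase; each reaction energy is taken between the separate, relaxed molecules of the two sides; both levels are run on one set of geometries, from B3LYP-D3(BJ)/def2-SVP. This step's reaction energy reads -48.9 kcal/mol at B3LYP-D3(BJ)/def2-SVP and -45.8 kcal/mol at ωB97M-V/def2-TZVP: the reaction energy shifts by +3.1 kcal/mol. In this class, with 48 steps counted, the median shift is +3.6 kcal/mol, with eight of ten between +2.8 kcal/mol and +4.7 kcal/mol; this step, one of those counted, lies inside that span. For a further step in this class, add 3.6 kcal/mol to the value at B3LYP-D3(BJ)/def2-SVP, and the result estimates that step's reaction energy at ωB97M-V/def2-TZVP, allowing 1.1 kcal/mol (how far that span reaches from its median); the margin is on the shift between the two levels alone, not on how accurate either level is. Applied to this step, the rule turns -48.9 kcal/mol into -45.3 kcal/mol (plus 3.6 kcal/mol); the calculation at ωB97M-V/def2-TZVP has -45.8 kcal/mol, 0.5 kcal/mol away, inside the margin; the rule aside, 3.1 kcal/mol separates the value at B3LYP-D3(BJ)/def2-SVP from the value at ωB97M-V/def2-TZVP.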